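Look first at what sits on the reacting atoms. In `[CH:8]#[N+:2][NH-:1]` the terminal C8 bears one hydrogen and is joined to N2, which carries the formal positive charge; N2 is joined to N1, which bears one hydrogen and the formal negative charge. In `CC(=O)O[CH:4]=[CH2:9]` the double bond runs between C4 and C9: C4 bears one hydrogen and the ester oxygen, and C9 is a bare methylene end.

The drawn partners allow two pairings, and each closes a ring of five atoms. On the path named substituted carbon at nitrogen, C8-C9 forms and N1-C4 forms, and the result is `CC(=O)O[C@H:4]1[CH2:9][CH:8]=[N:2][NH:1]1`. On the path named substituted carbon at carbon, C8-C4 forms and N1-C9 forms, and the result is `CC(=O)O[C@@H:4]1[CH:8]=[N:2][NH:1][CH2:9]1`. On both paths C4-C9 drops to a single bond and C8-N2 drops to a double bond. C4 ends up bonded to N1 in the one product and to C8 in the other.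

Can the structures alone say which pairing has the lower barrier? One would expect the ester oxygen to push electron density onto C9. The forecaster reasoned that C4 would be left partly positive. The forecaster pictured C8 as the electrophilic end of the dipole and N1 as the nucleophilic end. The forecaster reasoned that C9 should reach toward C8 while N1 should close onto C4. The forecaster argued that the rival pairing would set two electron-donating influences head to head. The forecaster expected that the substituted carbon at nitrogen path would have the lower barrier, and it guessed a size for the gap between the two.

What follows is electronic energy at ωB97M-V/def2-TZVP on geometries from B3LYP-D3(BJ)/def2-SVP in the gas phase wherever nothing else is named, with each barrier counted from the separated molecules. The order of the two barriers: the blind forecast that the substituted carbon at nitrogen path would have the lower barrier holds: the barrier in electronic energy above the separated molecules at ωB97M-V/def2-TZVP//B3LYP-D3(BJ)/def2-SVP in the gas phase on the substituted carbon at nitrogen path, 7.8 kcal/mol, is lower than that on the substituted carbon at carbon path, 10.2 kcal/mol. The blind forecast of 2.5 kcal/mol for the gap by which the substituted carbon at nitrogen path would lie below the other, both barriers taken in electronic energy above the separated molecules at ωB97M-V/def2-TZVP//B3LYP-D3(BJ)/def2-SVP in the gas phase, came out 0.1 kcal/mol too large, which counts as a hit.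

How wide is that gap in the calculation? The barrier in electronic energy above the separated molecules at ωB97M-V/def2-TZVP//B3LYP-D3(BJ)/def2-SVP in the gas phase of the substituted carbon at carbon path lies 2.4 kcal/mol above that of the substituted carbon at nitrogen path. The substituted carbon at nitrogen path is favoured over the substituted carbon at carbon path, of the paths computed.

A pair of barriers leaves open what the two transition states look like. What has to be known next is how far apart the reacting atoms still stand. One optimised structure has C8-C9 at 2.28 Å and N1-C4 at 2.45 Å at the transition state of the substituted carbon at nitrogen path. The other has C8-C4 at 2.31 Å and N1-C9 at 2.31 Å at the transition state of the substituted carbon at carbon path.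

How much of each new bond exists at those distances? For that a scale is needed: by bond order is meant the Wiberg bond order in the IAO basis, at B3LYP-D3(BJ)/def2-SVP. On this scale, the mean share of their change in bond order that the two forming bonds have made at the transition state of the substituted carbon at nitrogen path, 23%, and that at the transition state of the substituted carbon at carbon path, 27%, are about the same. And where on the path do these structures lie? The transition state is early in both paths.

Do the two forming bonds keep pace with each other? The synchronicity at the transition state of the substituted carbon at nitrogen path, 0.82, is smaller than that at the transition state of the substituted carbon at carbon path, 1.00. At the transition state of the substituted carbon at carbon path, C8-C4 and N1-C9 are about equally far along.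

What of the two products? The reaction energy in electronic energy between the separate, relaxed molecules of the two sides at ωB97M-V/def2-TZVP//B3LYP-D3(BJ)/def2-SVP in the gas phase on the substituted carbon at nitrogen path, -74.0 kcal/mol, is lower than that on the substituted carbon at carbon path, -67.1 kcal/mol.

One last question is how the two barriers look at the level of the geometries. In the calculation, the barrier in electronic energy above the separated molecules at B3LYP-D3(BJ)/def2-SVP in the gas phase on the substituted carbon at nitrogen path, 4.2 kcal/mol, is lower than that on the substituted carbon at carbon path, 6.7 kcal/mol.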